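In the reactant `N[CH2:5][CH2:1][OH:9]` a chain of two carbons carries an amino group at one end and a hydroxyl group at the other. C5 bears the amino group and the hydrogen H5. C1 bears the hydrogen H1 and the oxygen O9, and O9 bears H9. The products are `N[CH2:5][CH:1]=[O:9]` and `[H][H]`.

Which bonds must change? H9 and H5 end up in the hydrogen molecule, so H5-H9 forms while O9-H9 breaks and C5-H5 breaks. H1 moves from one carbon to its neighbour: C1-H1 breaks and C5-H1 forms. C1-O9 rises to a double bond. At the transition state the reacting atoms form a ring of six atoms.

What would one expect from the structures alone? The forecaster reasoned that the hydroxyl hydrogen would have to leave as a proton and meet a carbon-bound hydrogen leaving as a hydride. It thought both of the bonds to be given up strong, and it expected the lone pair of the amino group to be the only help for C5. The forecaster argued that the shift of H1 in the same step would make the geometry still more demanding, so it expected a very costly climb. On the sequence, it expected the loss of the hydrogen molecule to come first, with O9-H9 stretching before C5-H1 closes. The forecaster pictured a carbene-like C5 supported by the amino group (mistakenly, as loss of a hydride would leave C5 three-coordinate and iminium-like), and it expected H1 to move over only afterwards. The forecaster concluded that the path would therefore run in two stages. It expected a saddle point midway between the bonding patterns of the two ends.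

Two conventions come before any number. For the energies, the level is B3LYP-D3(BJ)/def2-SVP in the gas phase and the energies are given in electronic energy, unless something else is named; a barrier is counted from the minimum at the reactant end of the path. For the bonds, by bond order is meant the Wiberg bond order in the IAO basis, by charge the IAO charge.

Where do the five hydrogen contacts stand near the reactant end of the path? The place to look is the pair H9 and H5, and beside it H1 on C1: 5% into the stretch of the path in which the bonds change, the electronic energy at B3LYP-D3(BJ)/def2-SVP in the gas phase stands at 28.5 kcal/mol above the minimum at the reactant end of the path; H5-H9 is 1.49 Å long (bond order 0.07), C5-H1 is 2.11 Å long (0.00), C5-H5 is 1.47 Å long (0.76), C1-H1 is 1.11 Å long (0.92), O9-H9 is 0.98 Å long (0.79).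

From here the thing to watch is the migrating hydrogen H1 and its two carbon partners, with the hydrogen molecule as the second thing to check.

How does the molecule look near the product end? In the calculation, 99% into that stretch the energy stands at 42.0 kcal/mol; H5-H9 is 0.76 Å long (bond order 0.97), C5-H1 is 1.17 Å long (0.78), C5-H5 is 2.87 Å long (0.00), C1-H1 is 1.67 Å long (0.10), O9-H9 is 2.10 Å long (0.02).

Do the bonds change one after the other? The blind forecast that O9-H9 would change before C5-H1 along the path holds: along the path C5-H1 lags behind O9-H9. The same question can be put for the breaking bond of the migrating hydrogen: along the path O9-H9 changes before C1-H1.

Is that sequence enough to divide the path? Regarding its shape, the blind forecast that the path would run in two stages does not hold: the path runs in one stage.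

Where on the path does the top lie? The transition state comes at 44% of the stretch of the path in which the bonds change. The blind forecast that the transition state would be central holds: judged by how far the bond changes have come, the transition state is central.

How high is the top? The path itself has a barrier in electronic energy above the minimum at the reactant end of the path at B3LYP-D3(BJ)/def2-SVP in the gas phase that comes to 70.8 kcal/mol. A single-point energy on the same geometries yields a barrier in electronic energy above the minimum at the reactant end of the path at ωB97M-V/def2-TZVP//B3LYP-D3(BJ)/def2-SVP in the gas phase that comes to 77.7 kcal/mol. As to the height, the blind forecast of 98.0 kcal/mol for the barrier in electronic energy above the minimum at the reactant end of the path at B3LYP-D3(BJ)/def2-SVP in the gas phase came out 27.2 kcal/mol too high.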